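Notes to self on the tert-butyl shift in `C/[C:7]([C:8](=O)[C:4](C)(C)C)=[CH:9]\N`, which gives `C[C:7](=[C:8]=O)[CH:9](N)[C:4](C)(C)C`.

Start with what sits where. C4 is the quaternary carbon of the tert-butyl group, carrying three methyl groups, and it hangs on the carbonyl carbon C8. C8 is bonded to C7, which carries a methyl group and is drawn with a double bond to C9. C9 has one hydrogen and the amino group. In the product C4 sits on C9, next to the amino group, and C8 keeps only its oxygen and C7. The bookkeeping: C4-C8 breaks, C4-C9 forms, C7-C9 drops to a single bond, C8-C7 rises to a double bond. The reacting atoms C4, C8, C7 and C9 form a ring of four atoms at the transition state.

Now the expectations from the structures alone. The forecaster reasoned that a tertiary migrating carbon could carry partial radical or cationic character. It would therefore loosen from C8 and drift across the conjugated carbons before engaging C9. The forecaster argued that the amino group would help C8 let go of C4, and that the same group would make C9 reluctant to accept the incoming carbon. So the breaking bond was expected to change before the forming one. The forecaster judged the ketene product to be high in energy next to the starting enaminone, so it expected a late, product-like transition state. The forecaster pictured one saddle and no pause in a dissociated pair, so the path should run in a single stage. For the height, the forecaster thought that an awkward alkyl shift of this kind should cost a lot, and that the energy of the ketene would add to the cost.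

Conventions, before any number: energies are given in electronic energy at B3LYP-D3(BJ)/def2-SVP in the gas phase, unless something else is named, and a barrier is counted from the minimum at the reactant end of the path. Also, bond orders are Wiberg bond orders in the IAO basis.

Walk the path from the reactant end, watching the two bonds at C4. 1% into the stretch of the path in which the bonds change, the electronic energy at B3LYP-D3(BJ)/def2-SVP in the gas phase stands at 37.6 kcal/mol above the minimum at the reactant end of the path; C4-C9 is 2.70 Å long (bond order 0.00), C4-C8 is 1.74 Å long (0.84).

Next stop is the top, where the thing to look at is how C4 is shared between C8 and C9. 50% into that stretch the energy stands at 72.7 kcal/mol; C4-C9 is 2.43 Å long (bond order 0.29), C4-C8 is 2.31 Å long (0.32).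

Where does the saddle sit? The blind forecast that the transition state would be late does not hold: judged by how far the bond changes have come, the transition state is central.

On the number of stages, the forecast that the path would run in one stage holds: the path has a single stage.

Now the sequence of the two bonds at C4. The forecast that C4-C8 would change before C4-C9 along the path has the numbers leaning in its favour: they put the breaking of C4-C8 ahead, though not by enough on every measure for a firm call.

Finally the height. The path's own level has a barrier of 72.7 kcal/mol in electronic energy above the minimum at the reactant end of the path at B3LYP-D3(BJ)/def2-SVP in the gas phase. A single-point energy on the same geometries comes out as a barrier of 78.0 kcal/mol in electronic energy above the minimum at the reactant end of the path at ωB97M-V/def2-TZVP//B3LYP-D3(BJ)/def2-SVP in the gas phase. The blind forecast of 55.0 kcal/mol for the barrier in electronic energy above the minimum at the reactant end of the path at B3LYP-D3(BJ)/def2-SVP in the gas phase was 17.7 kcal/mol too low.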